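`C[C:7](=O)[N:1](C)[O:11][CH2:6]C` is the one starting structure of the first reaction; `C[C:12](O)=[O:10]` and `N[C:9](N)=[CH2:3]` are the two starting structures of the second reaction. The lone molecule of the first reaction is an amide whose nitrogen bears an oxygen substituent. C7 is the carbonyl carbon of an acetyl group and is joined to N1. Besides C7, N1 carries a methyl group and the oxygen O11. O11 in turn carries an ethyl group through its methylene carbon, C6. The substituent on nitrogen is thus an ethoxy group, and C6 stands one atom away from N1.

The two molecules of the second reaction are acetic acid and a small alkene. In the acid, C12 is the carboxyl carbon; it bears a methyl group, a hydroxyl group and O10, the oxygen joined to it by a double bond. In the alkene, C9 bears two amino groups and is joined by a double bond to C3, a methylene end. Each partner thus brings one double bond to the reaction, one between carbon and oxygen and one between two carbons.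

The product of the first reaction is `C[C:7](=O)[N+:1](C)([O-:11])[CH2:6]C`. Here the bond C6-N1 forms and the bond C6-O11 breaks: the ethyl group has left O11 and stands on N1. Nothing enters and nothing leaves; the same atoms are rearranged within one molecule. N1 now bears four groups, namely the acetyl carbon C7, the methyl group, the ethyl group and O11, and it carries a formal positive charge. O11, bonded to N1 alone, carries a formal negative charge. What stands at the end that was absent at the start is therefore a carbon-nitrogen bond in the place of a carbon-oxygen bond, and a pair of opposite formal charges on neighbouring atoms. The acetyl group and the methyl group on nitrogen appear unaltered in the drawing.

The product of the second reaction is `C[C@@:12]1(O)[O:10][CH2:3][C:9]1(N)N`. Here the bonds C12-C9 and O10-C3 form, and no bond breaks as drawn. C9-C3 drops to a single bond, and C12-O10 drops to a single bond. C12, O10, C3 and C9 now make a ring of four atoms with one oxygen in it. C12 keeps its methyl and hydroxyl groups and is drawn with a defined configuration; C9 keeps both amino groups; C3 has become a ring methylene between O10 and C9. Every atom of both partners stands in the one product, and neither double bond of the starting molecules remains.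

Read side by side, the two drawings have some features in common. Each ends in a single molecule that holds every atom of what went in, each has a carbonyl group in its starting structures, and each has nitrogen among its atoms. Each drawing shows one step, and it shows connectivity and formal charge alone: it says nothing on what comes ahead of that step or on what becomes of the product. The two reactions part in much else. One exchanges a bond at a single carbon for another and stays an open chain; the other makes two bonds, breaks none and closes a ring. One ends with formal charges where there were none; the other starts and ends without any. The carbonyl group of the amide is still drawn in its product, whereas the carbonyl group of the acid has given way to the ring. On a count of the molecules that go in and of the atoms that react, the second reaction starts from two molecules, the first reaction from one; in neither is a hydrogen among the atoms whose bonds form or break.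

The level is ωB97M-V/def2-TZVP on geometries from B3LYP-D3(BJ)/def2-SVP in the gas phase throughout; the first reaction's barriers are counted from the minimum at the reactant end of the path, the second's from the separated molecules. Temperature 298.15 K; zero-point and thermal terms from a frequency calculation at B3LYP-D3(BJ)/def2-SVP.

For the first reaction, in kcal/mol: 76.3 in electronic energy, 74.1 with zero-point energy, 74.0 as an enthalpy, 74.5 as a free energy (harmonic, 1 atm), 74.4 as a free energy (low modes after Grimme, 1 M). From electronic energy to free energy, the second reaction's barrier in kcal/mol reads 76.3 (electronic energy), 76.4 (zero-point energy added), 75.8 (enthalpy), 89.0 (free energy, harmonic, 1 atm), 87.0 (free energy, low modes after Grimme, 1 M).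

Moving the standard state from 1 atm to 1 M lowers the free-energy barrier by 1.9 kcal/mol at 298.15 K (RT ln 24.46) where two molecules become one saddle point, as in the second reaction, and leaves it as it is where one species goes in, as in the first reaction. What is left of the last step once the standard state is set aside, -0.1 in the first reaction and -0.1 kcal/mol in the second, is the low modes' treatment after Grimme.

Across the ethyl shift on the one hand and the ring closure of acid and alkene on the other, adding zero-point energy moves the first reaction's barrier by -2.2 and the second reaction's by +0.1 kcal/mol: the first reaction's step is the lower by 2.3 kcal/mol. For the amide with its migrating ethyl group and the acid with its alkene partner, the two barriers, within 1.0 kcal/mol of each other in electronic energy, lie 12.6 kcal/mol apart in free energy (low modes after Grimme, 1 M), the second reaction's the higher. One reaction carries an ethyl group from oxygen to nitrogen inside a single molecule, and the other joins two molecules into a ring of four atoms. Step by step, the first reaction's barrier less the second's changes by -2.3 with zero-point energy, by +0.5 on the way to enthalpy, by -12.7 on the way to free energy and by +1.9 kcal/mol in the last step: together -12.6 kcal/mol, from 0.0 kcal/mol in electronic energy to -12.6 kcal/mol in free energy (low modes after Grimme, 1 M). The largest of the four parts is that of the step to free energy; the parts of the step to free energy and of the last step have opposite signs.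

Where two molecules become one ring and one molecule stays one molecule, from enthalpy to free energy (harmonic, 1 atm) the second reaction's barrier shifts by +13.2 and the first reaction's by +0.5 kcal/mol; 12.7 kcal/mol lies between the two steps, and the higher one is the second reaction's. The amide is one molecule at the start and still one structure at its saddle point. Of the first reaction's step of +0.5 kcal/mol from enthalpy to free energy (harmonic, 1 atm), translation gives 0.0, rotation 0.0, the vibrations +0.5 kcal/mol. Acid and alkene are two molecules at the start and one structure at their saddle point. The second reaction's step from enthalpy to free energy (harmonic, 1 atm), +13.2 kcal/mol, by its parts: +10.8 from translation, +5.5 from rotation, -3.1 kcal/mol from vibrations. With the drawings' count of molecules in view, of the two steps from enthalpy to free energy, the motion of whole molecules (translation and rotation) gives +16.3 in the second reaction and 0.0 kcal/mol in the first reaction: in the second reaction the vibrations give back a part of what the lost motion costs. For the present pair, an amide on one side and an acid with an alkene on the other, the step from enthalpy to free energy is the higher for the reaction from two molecules, as in 100 of 100 pairs of this kind. At the saddle point the two partners are one structure: what were free motions of two whole molecules are vibrations of one; that costs entropy, and so free energy at 298.15 K.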